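A: The problem. Take the step `C[C@@H](O)C[NH:7][CH:9]=O>>C[C@@H](O)C[N:7]=[C:9]=O.[H][H]`, in which a formamide gives up both its hydrogens at the amide unit. How high is the barrier, and how long are H7-H9, C9-H9 and N7-H7 at the transition state? The convention: barriers are counted from the reactant as the data set optimised it; unless something else is named they are given in electronic energy, in the gas phase, at ωB97X-D3/def2-TZVP. The energies at ωB97X-D3/def2-TZVP are those of the data set of Grambow, Pattanaik and Green; the set checked that the motion of the imaginary mode fits the bonds that change and reports no path followed down from the saddle point; bond orders, charges and any energy named at B3LYP-D3(BJ)/def2-SVP are ours, on the data set's geometries.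

B: Begin with the drawing. Which atoms carry the two hydrogens?

A: H7 sits on N7 and H9 on the formyl carbon C9, and N7 is bonded to C9. In the products H9 and H7 are bonded to each other, and the nitrogen and carbon are drawn with a double bond between them. The hydroxyl group, the methyl group and the stereocentre are drawn alike on both sides.

B: So which bonds change?

A: C9-H9 breaks, N7-H7 breaks, and H7-H9 forms. N7-C9 rises to a double bond.

B: What kind of transition state holds all of that?

A: H9, C9, N7 and H7 are neighbours in a row, so joining the two hydrogens closes a ring of four atoms.

B: How stretched are the two old bonds in that ring, and how close are the hydrogens?

A: For reference, the calculation gives C9-H9 measuring 1.10 Å in the reactant as the data set optimised it and N7-H7 measuring 1.00 Å. At the saddle point it gives lengths of 0.97 Å for H7-H9 and 1.45 Å for C9-H9 and 1.39 Å for N7-H7 at the transition state. The new bond shows H7-H9 measuring 0.75 Å in the products as the data set optimised them together.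

B: Lengths of unlike bonds are awkward to set side by side. How far has each bond come in bond order?

A: A definition is needed here: by bond order is meant the Wiberg bond order in the IAO basis, by charge the IAO charge, at B3LYP-D3(BJ)/def2-SVP on the data set's geometries. On the new bond, H7-H9 has made 34% of its change in bond order at the transition state. On the two old ones, C9-H9 has made 57% of its change in bond order, and N7-H7 has made 67% of its change in bond order.

B: Is the new bond the one that stands back?

A: At the transition state, C9-H9 is further along than H7-H9, and at the transition state, N7-H7 is further along than H7-H9.

B: And where does the saddle point lie between the two sides?

A: On average the three forming and breaking bonds stand at 53% of their change in bond order at the transition state, and the saddle point is central.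

B: Then the height. What does the four-membered ring cost?

A: The calculation gives a barrier of 87.7 kcal/mol in electronic energy at ωB97X-D3/def2-TZVP in the gas phase (above the reactant as the data set optimised it).

B: How do the two sides stand to each other?

A: The calculation gives a reaction energy of 27.3 kcal/mol in electronic energy at ωB97X-D3/def2-TZVP in the gas phase (between the two sides as the data set optimised them).

B: And the way back?

A: For the back reaction it gives a reverse barrier of 60.5 kcal/mol in electronic energy at ωB97X-D3/def2-TZVP in the gas phase (above the products as the data set optimised them together, as one complex).

The answer: a barrier of 87.7 kcal/mol in electronic energy at ωB97X-D3/def2-TZVP in the gas phase (above the reactant as the data set optimised it); H7-H9 at 0.97 Å and C9-H9 at 1.45 Å and N7-H7 at 1.39 Å at the transition state.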